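Let us read the structures before anything else: `[N-:8]=[N+:9]=[O:1].C1CC[C:4](C2OCCO2)=[CH:2]C1>>C1CC[C@:4]2(C3OCCO3)[O:1][N:9]=[N:8][C@@H:2]2C1` On the left you have a chain of three atoms, with N8 at one end, N9 in the middle and O1 at the other end. Beside it you have a six-membered carbon ring with one double bond, between C4 and C2. What sits on those two carbons? C4 carries the substituent, a five-membered ring with two oxygens, attached through the carbon that lies between those oxygens. C2 carries one hydrogen and a ring methylene. Now compare the right-hand side. O1-C4 forms, and N8-C2 forms. C4-C2 drops to a single bond, and O1-N9 drops to a single bond. The product holds a new five-membered ring, fused to the six-membered one.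

As drawn, from left to right, this step is a 1,3-dipolar cycloaddition of nitrous oxide to an alkene.

How high is the barrier of this step? And what becomes of that number when you change the kind of energy or the level of theory? Before any value, you need the convention: unless the sentence names something else, read every energy as electronic energy at ωB97M-V/def2-TZVP on geometries from B3LYP-D3(BJ)/def2-SVP in the gas phase and every barrier as measured from the separated molecules. On that footing, the step has a barrier that comes to 29.1 kcal/mol above the separated molecules, in electronic energy at ωB97M-V/def2-TZVP//B3LYP-D3(BJ)/def2-SVP in the gas phase.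

Now go through the kinds of energy, one at a time. With zero-point energy included, you get a barrier that comes to 29.8 kcal/mol above the separated molecules, in electronic energy with zero-point energy at ωB97M-V/def2-TZVP//B3LYP-D3(BJ)/def2-SVP in the gas phase. What about enthalpy? There you get a barrier that comes to 29.2 kcal/mol above the separated molecules, in enthalpy at ωB97M-V/def2-TZVP//B3LYP-D3(BJ)/def2-SVP in the gas phase. Free energy comes next, and the harmonic treatment gives a barrier that comes to 41.0 kcal/mol above the separated molecules, in free energy (harmonic, 1 atm) at ωB97M-V/def2-TZVP//B3LYP-D3(BJ)/def2-SVP in the gas phase.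

What do low modes change? The treatment after Grimme gives each vibration an entropy between that of a harmonic oscillator and that of a free rotor, closer to the rotor the softer the vibration, while zero-point energy and enthalpy stay harmonic. With that treatment you find a barrier that comes to 41.3 kcal/mol above the separated molecules, in free energy (low modes after Grimme, 1 atm) at ωB97M-V/def2-TZVP//B3LYP-D3(BJ)/def2-SVP in the gas phase.

Then comes the standard state. The harmonic treatment now gives a barrier that comes to 39.1 kcal/mol above the separated molecules, in free energy (harmonic, 1 M) at ωB97M-V/def2-TZVP//B3LYP-D3(BJ)/def2-SVP in the gas phase. The treatment after Grimme gives a barrier that comes to 39.4 kcal/mol above the separated molecules, in free energy (low modes after Grimme, 1 M) at ωB97M-V/def2-TZVP//B3LYP-D3(BJ)/def2-SVP in the gas phase.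

Next, keep the structures and change the level. In the calculation, with the saddle point and the minima on both sides kept as optimised at B3LYP-D3(BJ)/def2-SVP, the barrier in electronic energy above the separated molecules in the gas phase comes to 23.6 kcal/mol at B3LYP-D3(BJ)/def2-SVP, 27.4 kcal/mol at B3LYP-D3(BJ)/def2-TZVP, 28.2 kcal/mol at M06-2X/6-311+G(d,p), 32.6 kcal/mol at ωB97X-D/def2-TZVP and 29.1 kcal/mol at ωB97M-V/def2-TZVP.

How far does each stand from the level of the geometries? Taking them in turn, from B3LYP-D3(BJ)/def2-SVP to B3LYP-D3(BJ)/def2-TZVP//B3LYP-D3(BJ)/def2-SVP the barrier, counted from the separated molecules, rises by 3.8 kcal/mol; both barriers are in electronic energy in the gas phase. Next, from B3LYP-D3(BJ)/def2-SVP to M06-2X/6-311+G(d,p)//B3LYP-D3(BJ)/def2-SVP the barrier, counted from the separated molecules, rises by 4.6 kcal/mol; both barriers are in electronic energy in the gas phase. And for the last of the three, from B3LYP-D3(BJ)/def2-SVP to ωB97X-D/def2-TZVP//B3LYP-D3(BJ)/def2-SVP the barrier, counted from the separated molecules, rises by 9.0 kcal/mol; both barriers are in electronic energy in the gas phase.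

Where does the step lead? The step shows a reaction energy that comes to -2.7 kcal/mol between the minima at the two ends of the path, in electronic energy at B3LYP-D3(BJ)/def2-SVP in the gas phase. It also shows a reaction energy that comes to -9.3 kcal/mol between the minima at the two ends of the path, in electronic energy at ωB97M-V/def2-TZVP//B3LYP-D3(BJ)/def2-SVP in the gas phase.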